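`O=C(/C=C/c1ccc(O)cc1)[O:5][C@H:6]1[C@H:1]([OH:9])[CH2:4][CH2:8][C@@H:2]([C:7](=O)O)[CH2:3]1`

The part that moves is the carbon ring C6-C3-C2-C8-C4-C1 of this ester: `O=C(/C=C/c1ccc(O)cc1)[O:5][C@H:6]1[C@H:1]([OH:9])[CH2:4][CH2:8][C@@H:2]([C:7](=O)O)[CH2:3]1`. No bond forms or breaks: this is a cyclohexane ring passing out of its chair. C6 holds O5, the ester oxygen, and from O5 a long arm runs out through a carbonyl and an alkene to a phenol ring at the far end. C1, bonded to C6, holds the hydroxyl oxygen O9. C2 stands across the ring from C1 and holds the carboxylic acid, whose carbon is C7. C3 is a methylene bridging C2 and C6, while C4 and C8 are bare methylenes on the opposite side. The drawing fixes the configuration at C1, C2 and C6, and these stay untouched throughout. A neural network potential named OrbMol v2 produced the structures and energies. The drawing leaves several things open. Which way does each group point at the start? What shape does the ring reach? How deep is the pucker at each point? What does the climb cost, and what does the return cost? In the chair, O5 on C6 is equatorial, C7 on C2 is equatorial and O9 on C1 is equatorial. The two minima are a chair and a twist-boat. The potential was built to copy ωB97M-V with def2-TZVPD. The ring's puckering amplitude is 0.58 Å in the chair, 0.59 Å in the transition structure and 0.79 Å in the twist-boat. The measure is gas-phase electronic energy, from the starting form. The ring starts out with a climb of 10.3 kcal/mol to the saddle point. The barrier comes from a single initial conformer. The step ends 5.5 kcal/mol above its start. From the new shape the ring faces a barrier of 4.8 kcal/mol for the way back. The opposite chair lies beyond this step and was left out.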